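In the step `C[C@@:5]1([CH:1]=O)[CH:2]=[CH:3][CH:8]=[C:7]1[N+](=O)[O-]>>C[C:5]1=[C:7]([N+](=O)[O-])[CH:8]=[CH:3][C@H:2]1[CH:1]=O`, which bonds change, and how far is its barrier corrected? The step drawn here, read from left to right, is a [1,5]-sigmatropic shift of an acyl group around a cyclopentadiene ring. The bond to be made is C1-C2 and the bond to be broken is C1-C5. The reactant is a five-membered carbon ring, running C5, C2, C3, C8, C7 around the ring and closing back to C5. C5 is the saturated ring carbon. It bears a methyl group and the formyl group, whose carbon is C1, and C1 holds one hydrogen and a double bond to oxygen. C2 bears one hydrogen and is double-bonded to C3. C3 bears one hydrogen and is joined by a single bond to C8. C8 bears one hydrogen and is double-bonded to C7, and C7 bears the nitro group. The nitro nitrogen carries a formal positive charge and one of its oxygens a formal negative charge, so the molecule as a whole is neutral. In the step, C1 stays bonded to its hydrogen and its oxygen, and its ring partner changes from C5 to the neighbouring C2. Within the ring, C5-C7 rises to a double bond, C3-C8 rises to a double bond, C2-C3 drops to a single bond and C8-C7 drops to a single bond. The methyl group and the nitro group stay on their carbons, and the five-membered ring stays closed. In the product `C[C:5]1=[C:7]([N+](=O)[O-])[CH:8]=[CH:3][C@H:2]1[CH:1]=O`, the saturated ring carbon is C2, which bears one hydrogen and the formyl group and is the stereocentre as drawn, while C5 and C7 are now joined by the new double bond. In this class one molecule passes through the saddle point; level, geometries and harmonic frequencies: B3LYP-D3(BJ)/def2-SVP, gas phase; both barriers count from the reactant at its lowest located minimum. Zero-point energy is what a molecule's vibrations keep at absolute zero; a barrier takes in its change from starting point to saddle point. The barrier goes from 14.4 kcal/mol in electronic energy to 13.4 kcal/mol with zero-point energy: by -1.0 kcal/mol. 145 reactions counted for the class: a median correction of -1.0 kcal/mol, four in five between -1.5 kcal/mol and -0.8 kcal/mol. What to try on a further reaction of the class: take off 1.0 kcal/mol, allow a margin of 0.5 kcal/mol; at least four cases in five stayed inside that. For this reaction the median correction gives 13.4 kcal/mol, the computed barrier 13.4 kcal/mol: a gap of 0.0 kcal/mol, inside the margin.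

How often such an estimate holds was counted on some computed cases of the class; for further cases it may hold less often.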